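A trifluoromethyl group on one molecule, a bromine atom and a formyl group on the other: these are the groups at the reacting carbons in `FC(F)(F)[C:9]([CH:6]=[CH2:5])=[CH2:2].O=C[C:7](Br)=[CH2:3]>>O=C[C@:7]1(Br)[CH2:5][CH:6]=[C:9](C(F)(F)F)[CH2:2][CH2:3]1`. The fluorinated molecule is an open-chain diene, four carbons in a row, C2, C9, C6 and C5, with a methylene end at C2 and another at C5. C9, an inner carbon of the diene, bears the trifluoromethyl group, and C6, the other inner carbon, bears one hydrogen. The other molecule is an alkene with a methylene end at C3. Its second alkene carbon, C7, bears both the bromine atom and the formyl group. The path taken here runs through an endo transition state, with the formyl group as the reference group, and there the reacting atoms form a ring of six atoms. A new bond C5-C7 forms, and a new bond C2-C3 forms. C7-C3 drops to a single bond, as do C5-C6 and C9-C2. C6-C9 rises to a double bond. The product holds a new ring of six carbons, and C7 now bears two ring bonds beside its bromine atom and formyl group.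

This reaction's class has a card (the numbers of one class's reactions, counted together), which rests on 42 reactions of our own computing; each is, as drawn, a Diels-Alder reaction; they all pair a 2-substituted open-chain diene with a 1,1-disubstituted alkene; of each the card counts the path that puts the dienophile's carbonyl, cyano or nitro group endo (under the diene, towards its two inner carbons) and places the carbon that bears it 1,4 to the diene's substituted carbon on the new ring. At ωB97M-V/def2-TZVP//B3LYP-D3(BJ)/def2-SVP in the gas phase, all energies are electronic; a barrier counts from the separated molecules. The card's median barrier is 16.1 kcal/mol, and eight of ten of its barriers lie between 12.9 kcal/mol and 18.7 kcal/mol. With each member left out in turn, the median of the others misses its barrier by 1.8 kcal/mol on the mean and comes within two kcal/mol for 60% of them. For this reaction, left out of the count, the card says 16.2 kcal/mol. The barrier that the calculation finds for this reaction is 15.2 kcal/mol. Held against the range that eight in ten of the card's barriers fill, this barrier lies inside it. The estimate came out 1.0 kcal/mol too high, a miss smaller than the card's mean error of 1.8 kcal/mol. At the saddle point, C5-C7 spans 2.52 Å to 2.87 Å over the card's middle eight tenths, is estimated at 2.69 Å and calculated at 2.72 Å; C2-C3 spans 1.97 Å to 2.08 Å over the card's middle eight tenths, is estimated at 2.02 Å and calculated at 2.02 Å. C5-C7 is the longer of the two forming bonds in the card's estimate and in the calculation alike.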